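The question: which bonds must be made and broken in `C[C:2]#[N+:1][CH-:3]/[C:5](C)=[C:7](/c1ccc(Br)cc1)[CH3:4]>>C/[CH:2]=[N:1]/[CH:3]=[C:5](/C)[C:7](c1ccc(Br)cc1)=[CH2:4]`, and what does the drawing hold at the reacting atoms?

H4-C2 must be made and H4-C4 must be broken. The step drawn here, read from left to right, is a [1,6] shift of hydrogen from a methyl group, cis to the dipole on the far carbon of the vinyl group, to the nitrile carbon of a C-vinyl nitrile ylide, giving a 2-azatriene.

The reactant carries two formal charges: N1 is positive and C3 is negative. C2 is triply bonded to N1, bears a methyl group and holds no hydrogen. C3 carries one hydrogen and is joined to N1 and C5. C5 bears a methyl group and is doubly bonded to C7. C7 bears a para-bromophenyl group and the methyl carbon C4, which holds H4 and two further hydrogens. The reacting chain runs over six heavy atoms, in the order C4, C7, C5, C3, N1, C2, and H4 passes from one end of that chain to the other.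

The product carries no formal charge. In it, C2 holds its methyl group and the former H4 and is doubly bonded to N1. C4 is a methylene end on C7, with two hydrogens left to it. C4-C7 rises to a double bond. C5-C3 rises to a double bond, and C7-C5 drops to a single bond.

Each barrier stands above the reactant at its lowest located minimum; barriers are told in electronic energy, at B3LYP-D3(BJ)/def2-SVP; every structure stays as optimised in the gas phase; a solvent model changes the energy alone. The barrier of this step is 11.3 kcal/mol in the gas phase, 11.8 kcal/mol in a conductor-like polarizable continuum model of toluene: a change of +0.5 kcal/mol. Looking at all 166 counted steps of this class, the barrier shifts by a median of +0.6 kcal/mol, in eight of ten steps by +0.4 kcal/mol to +0.8 kcal/mol; this step is one of the counted; it lies within that span. Where a further step of this class comes in, the barrier in the conductor-like model of toluene is estimated as the one in the gas phase plus 0.6 kcal/mol, in most cases within 0.2 kcal/mol, the farthest that the span runs from its median; no error of a continuum model is in that margin, only the spread of the shift. Worked through for this step, 11.3 kcal/mol plus 0.6 kcal/mol equals 11.9 kcal/mol, beside 11.8 kcal/mol computed in the conductor-like model of toluene; the two lie 0.1 kcal/mol apart, inside the margin; had nothing been added, 0.5 kcal/mol would lie between the two.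

How often such an estimate holds was counted on some computed cases of the class; for further cases it may hold less often.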